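`C[CH:6]=[N+:3]=[N-:4].C[C:2]#[C:8]C(F)F`

The reacting atoms form a ring of five atoms at the transition state, and the bonds that change lie on that ring. Three of these atoms come from `C[CH:6]=[N+:3]=[N-:4]`, in the sequence C6, N3, N4. The other two, C2 and C8, come from the partner, which in the difluoromethyl member is `C[C:2]#[C:8]C(F)F`. The whole step for that member is drawn as `C[CH:6]=[N+:3]=[N-:4].C[C:2]#[C:8]C(F)F>>C[C@H:6]1[N:3]=[N:4][C:8](C(F)F)=[C:2]1C`.

Two bonds form, C6-C2 and N4-C8, and they close the ring. C6-N3 drops to a single bond. C2-C8 is drawn triple in the reactant and double in the product. In the drawn product, C6 keeps its hydrogen and its methyl group, and C2 keeps its methyl group.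

All four members share this ring and the same partner, `C[CH:6]=[N+:3]=[N-:4]`. They differ in one place: the group on C8, the carbon that bonds to N4. In the difluoromethyl member, that group is attached through a saturated carbon bearing two fluorines and a hydrogen. The other three attach a ring to C8 through a ring carbon: `CC#Cc1cccnc1` for the 3-pyridyl member, `CC#Cc1ncco1` for the oxazol-2-yl member and `CC#Cc1ccccn1` for the 2-pyridyl member. Both pyridyl rings have six atoms, and the oxazol-2-yl ring has five.

These three divide by the place of the ring nitrogen. In the 2-pyridyl and oxazol-2-yl members, the ring carbon bonded to C8 is itself bonded to the ring nitrogen, and in the oxazol-2-yl member it is bonded to the ring oxygen as well. In the 3-pyridyl member, one carbon stands between that ring carbon and the ring nitrogen.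

Two questions stand open. How high is the barrier for each member, and which other quantity changes with it from member to member?

A word on the energies comes first: unless something else is named, barriers are counted from the complex of the two partners and given in electronic energy, in the gas phase, at ωB97M-V/def2-TZVP//B3LYP-D3(BJ)/def2-SVP. For the four groups on C8, in rising order of the barrier in electronic energy above the complex of the two partners at ωB97M-V/def2-TZVP//B3LYP-D3(BJ)/def2-SVP in the gas phase: the difluoromethyl member, 17.0 kcal/mol; the oxazol-2-yl member, 19.4 kcal/mol; the 2-pyridyl member, 20.5 kcal/mol, and the 3-pyridyl member, 20.7 kcal/mol, about the same. The calculation sets the spread of the series at a range of 3.7 kcal/mol between the lowest and the highest value of the barrier in electronic energy above the complex of the two partners at ωB97M-V/def2-TZVP//B3LYP-D3(BJ)/def2-SVP in the gas phase in the series. The energies from the geometry optimisations cover a range of 4.1 kcal/mol between the lowest and the highest value of the barrier in electronic energy above the complex of the two partners at B3LYP-D3(BJ)/def2-SVP in the gas phase in the series.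

What of the reaction energy? In rising order of the reaction energy in electronic energy between the minima at the two ends of the path at ωB97M-V/def2-TZVP//B3LYP-D3(BJ)/def2-SVP in the gas phase: the difluoromethyl member, -56.8 kcal/mol, and the 2-pyridyl member, -56.4 kcal/mol, and the oxazol-2-yl member, -55.8 kcal/mol, about the same; the 3-pyridyl member, -53.5 kcal/mol.

The remaining questions concern the saddle points themselves, and here charges are IAO charges and bond orders are Wiberg bond orders in the IAO basis, at B3LYP-D3(BJ)/def2-SVP. How far have C6-C2 and N4-C8 come at these points? The two forming bonds have made 25% of their change in bond order on average at the transition state of the difluoromethyl member, and the two forming bonds have made 25% of their change in bond order on average at the transition state of the 3-pyridyl member. The two forming bonds have made 25% of their change in bond order on average at the transition state of the oxazol-2-yl member, and the two forming bonds have made 25% of their change in bond order on average at the transition state of the 2-pyridyl member. In the calculation, the transition state is early in all four members.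

How evenly do the two new bonds change in each member? In rising order of the synchronicity at the transition state: the 2-pyridyl member, 0.72, and the oxazol-2-yl member, 0.73, and the 3-pyridyl member, 0.76, about the same; the difluoromethyl member, 0.84.

Charge offers one further comparison, beginning at the atom that bears the varied group: in rising order of the charge on C8 at the transition state: the difluoromethyl member, -0.14 e; the oxazol-2-yl member, -0.11 e, and the 3-pyridyl member, -0.10 e, and the 2-pyridyl member, -0.09 e, about the same. The other carbon drawn in the triple bond is C2, the atom joined to C6 in the ring. The computed saddle points carry -0.03 e on C2 at the transition state of the difluoromethyl member and -0.03 e on C2 at the transition state of the oxazol-2-yl member. The remaining two carry -0.05 e on C2 at the transition state of the 2-pyridyl member and -0.06 e on C2 at the transition state of the 3-pyridyl member.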